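`[CH:6]#[N+:1][O-:3].COC(=O)[C:4]#[C:2]C(F)(F)F`

The bonds change in a ring of five atoms: C6, N1 and O3 from one partner, C4 and C2 from the other. The three-atom partner is `[CH:6]#[N+:1][O-:3]`, a chain in which C6 carries a hydrogen, N1 a formal positive charge and O3 a formal negative charge. The two-atom partner is the alkyne `COC(=O)[C:4]#[C:2]C(F)(F)F`, where C4 bears the methyl ester group and C2 bears the trifluoromethyl group. The ring product is `COC(=O)[c:4]1[o:3][n:1][cH:6][c:2]1C(F)(F)F`.

Reading the drawings, two bonds form. C6-C2 forms between the carbon end of the chain and the alkyne carbon that holds the trifluoromethyl group. O3-C4 forms between the oxygen end and the alkyne carbon that holds the ester group. Inside the partners, the triple bonds give way: C6-N1 and C2-C4 are both drawn as triple bonds at the start and as ring bonds at the end.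

Three questions are open for somebody who wants to know how this ring closure runs. How high is the climb? Where on the way does the top lie? Do the two new bonds close side by side, or one after the other?

A word on conventions comes ahead of any number: energies are given in electronic energy at B3LYP-D3(BJ)/def2-SVP in the gas phase, unless something else is named, and a barrier is counted from the complex of the two partners. Also, the charges are IAO charges and the bond orders are of Wiberg's kind, in the IAO basis.

Start with the climb. The calculation finds a barrier of 12.7 kcal/mol in electronic energy above the complex of the two partners at B3LYP-D3(BJ)/def2-SVP in the gas phase. Single-point energies on the same geometries give a barrier of 15.3 kcal/mol in electronic energy above the complex of the two partners at ωB97M-V/def2-TZVP//B3LYP-D3(BJ)/def2-SVP in the gas phase.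

Now the place of the top. In the computed path, the transition state lies at 23% of the stretch of the path in which the bonds change. What do the two forming bonds look like there? The optimised saddle point is this point of the path: at 23% of the stretch of the path in which the bonds change the electronic energy at B3LYP-D3(BJ)/def2-SVP in the gas phase is 12.7 kcal/mol above the complex of the two partners, with C6-C2 at 2.16 Å (bond order 0.28), O3-C4 at 2.44 Å (0.17).

Beyond the top, the thing to watch is the pair of distances at the two ends of the chain, carbon to carbon on one side and oxygen to carbon on the other. At the middle of the stretch, at 50% of that stretch the energy is -3.0 kcal/mol, with C6-C2 at 1.71 Å (bond order 0.81), O3-C4 at 2.21 Å (0.47).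

What remains to look at is the oxygen end of the ring and how the closed ring stands in energy against the starting complex. Close to the product end, at 97% of that stretch the energy is -57.2 kcal/mol, with C6-C2 at 1.45 Å (bond order 1.18), O3-C4 at 1.46 Å (1.06).

That leaves the question of sequence. Is there a stop on the way, or does everything happen in one go? According to the computed profile, the path has a single stage. As for the two new bonds, along the path O3-C4 lags behind C6-C2.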